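`CC(C)C[C:6]#[CH:5].C1CO[BH:9]O1`

C5-B9 and C6-H9 have to be made and B9-H9 has to be broken in the step `CC(C)C[C:6]#[CH:5].C1CO[BH:9]O1>>CC(C)C/[CH:6]=[CH:5]/[B:9]1OCCO1`. The step drawn here, read from left to right, is a hydroboration of an alkyne by a free monomeric borane, boron and hydrogen adding to one side over four centres. The alkyne `[CH:5]#[C:6]CC(C)C` is terminal: C5 carries a hydrogen atom of its own, and C6 carries the side chain, a methylene group joined to a carbon with two methyl groups. The borane `[BH:9]1OCCO1` is a five-membered ring of one boron, two oxygens and two carbons. In that ring B9 is bonded to both oxygens, and its third bond goes to H9. In the product `CC(C)C/[CH:6]=[CH:5]/[B:9]1OCCO1` B9 stands on C5 with its ring intact, the former H9 stands on C6, and C5-C6 is drawn as a double bond, where the alkyne has a triple bond. Boron thus goes to the terminal carbon C5 and hydrogen to the inner carbon C6, which keeps the side chain. C5 keeps its own hydrogen atom, and the two oxygens stay on B9. The side chain takes part in none of the drawn bond changes. The atoms that carry the change are therefore C5, C6, B9 and H9, and the path is followed through them.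

For that path, by bond order is meant the Wiberg bond order in the IAO basis, by charge the IAO charge. Unless something else is named, barriers are counted from the complex of the two partners and given in electronic energy, in the gas phase, at B3LYP-D3(BJ)/def2-SVP. The path runs in one stage. Where on it does the transition state lie? The transition state is reached at 42% of the stretch of the path in which the bonds change. The atoms to look at there are C5 and B9, and C6 with the former H9: 42% into the stretch of the path in which the bonds change, the electronic energy at B3LYP-D3(BJ)/def2-SVP in the gas phase stands at 36.6 kcal/mol above the complex of the two partners; C5-B9 is 1.73 Å long (bond order 0.57), C6-H9 is 1.72 Å long (0.16), B9-H9 is 1.27 Å long (0.67). What does it cost to bring C5, C6, B9 and H9 to that arrangement? The climb comes out as a barrier that comes to 36.6 kcal/mol above the complex of the two partners, in electronic energy at B3LYP-D3(BJ)/def2-SVP in the gas phase. Beside it stands a barrier that comes to 36.8 kcal/mol above the complex of the two partners, in electronic energy at ωB97M-V/def2-TZVP//B3LYP-D3(BJ)/def2-SVP in the gas phase. How far have the changes in C5-B9, C6-H9 and B9-H9 come at the transition state? Judged by how far the bond changes have come at the transition state, 34% on average (under 40% early, over 60% late), the transition state is early; the per cent of the stretch says where it lies on the way, which is another measure. Then the bonds to H9 are the ones to look at, with C5-B9 beside them: 98% into the stretch of the path in which the bonds change, the electronic energy at B3LYP-D3(BJ)/def2-SVP in the gas phase stands at 12.2 kcal/mol below the complex of the two partners; C5-B9 is 1.53 Å long (bond order 0.96), C6-H9 is 1.11 Å long (0.88), B9-H9 is 1.98 Å long (0.04). The point at 98% of that stretch is not the path's end: its energy stands 33.3 kcal/mol above the minimum at the product end of the path. The calculation gives a reaction energy of -45.5 kcal/mol between the minima at the two ends of the path, in electronic energy at B3LYP-D3(BJ)/def2-SVP in the gas phase.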